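Two bonds have to be made in `C=CC[N:5]=[N+:2]=[N-:9].CO[C:8](C)=[CH2:6]>>C=CC[N:5]1[N:2]=[N:9][C@@:8](C)(OC)[CH2:6]1`: N5-C6 and N9-C8. As drawn, no bond breaks. N5-N2 drops to a single bond, and C6-C8 drops to a single bond as well.

As drawn, from left to right, this step is a 1,3-dipolar cycloaddition of an azide to an alkene.

I read the atoms one by one. N5 and N9 are the two ends of the azide, and N2 stands between them. N2 takes no new partner. N5 carries the allyl chain. C6 is the methylene end of the alkene. C8 is its other carbon, and it carries the methyl group and the methoxy group. The drawing pairs them: N5 goes to C6, and N9 goes to C8. The product ring holds N5, N2, N9, C8 and C6, five atoms as drawn.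

Now the energies. The saddle point and the minima on both sides were optimised at B3LYP-D3(BJ)/def2-SVP, in gas phase. Every other level is a single point on those geometries. So I have three questions. How high is the barrier at each level? What is the reaction energy at each? How far is each barrier from the one at the geometry's own level?

The level is B3LYP-D3(BJ)/def2-SVP in the gas phase, the energies are given in electronic energy and a barrier is counted from the separated molecules, unless something else is named.

I begin with the level of the geometry. The saddle point carries a 19.6 kcal/mol barrier at B3LYP-D3(BJ)/def2-SVP in the gas phase, in electronic energy, above the separated molecules. I keep one functional and change the basis set. The first single point gives an 18.4 kcal/mol barrier at B3LYP-D3(BJ)/6-31G(d)//B3LYP-D3(BJ)/def2-SVP in the gas phase, in electronic energy, above the separated molecules. The next one yields a 24.3 kcal/mol barrier at B3LYP-D3(BJ)/def2-TZVP//B3LYP-D3(BJ)/def2-SVP in the gas phase, in electronic energy, above the separated molecules. Now I change the functional. This single point returns a 19.8 kcal/mol barrier at PBE0-D3(BJ)/def2-SVP//B3LYP-D3(BJ)/def2-SVP in the gas phase, in electronic energy, above the separated molecules. The last one comes to a 25.2 kcal/mol barrier at M06-2X/6-311+G(d,p)//B3LYP-D3(BJ)/def2-SVP in the gas phase, in electronic energy, above the separated molecules.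

Now the reaction energies, in the same order of levels. I begin again with the geometry's own level, which has a reaction energy of -26.4 kcal/mol at B3LYP-D3(BJ)/def2-SVP in the gas phase, in electronic energy, between the separate, relaxed molecules of the two sides. The two basis-set changes bring a reaction energy of -27.4 kcal/mol at B3LYP-D3(BJ)/6-31G(d)//B3LYP-D3(BJ)/def2-SVP in the gas phase, in electronic energy, between the separate, relaxed molecules of the two sides and a reaction energy of -18.2 kcal/mol at B3LYP-D3(BJ)/def2-TZVP//B3LYP-D3(BJ)/def2-SVP in the gas phase, in electronic energy, between the separate, relaxed molecules of the two sides. The other two functionals bring a reaction energy of -33.8 kcal/mol at PBE0-D3(BJ)/def2-SVP//B3LYP-D3(BJ)/def2-SVP in the gas phase, in electronic energy, between the separate, relaxed molecules of the two sides and a reaction energy of -28.9 kcal/mol at M06-2X/6-311+G(d,p)//B3LYP-D3(BJ)/def2-SVP in the gas phase, in electronic energy, between the separate, relaxed molecules of the two sides.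

That leaves the third question, and I go through the barriers in the same order. I start with the basis sets. In electronic energy in the gas phase, the change from B3LYP-D3(BJ)/def2-SVP to B3LYP-D3(BJ)/6-31G(d)//B3LYP-D3(BJ)/def2-SVP lowers the barrier, counted from the separated molecules, by 1.2 kcal/mol. I take the next basis set. In electronic energy in the gas phase, the change from B3LYP-D3(BJ)/def2-SVP to B3LYP-D3(BJ)/def2-TZVP//B3LYP-D3(BJ)/def2-SVP raises the barrier, counted from the separated molecules, by 4.7 kcal/mol. I turn to the other functionals. In electronic energy in the gas phase, the change from B3LYP-D3(BJ)/def2-SVP to PBE0-D3(BJ)/def2-SVP//B3LYP-D3(BJ)/def2-SVP moves the barrier, counted from the separated molecules, by 0.2 kcal/mol: the two values count as about the same. One level remains. In electronic energy in the gas phase, the change from B3LYP-D3(BJ)/def2-SVP to M06-2X/6-311+G(d,p)//B3LYP-D3(BJ)/def2-SVP raises the barrier, counted from the separated molecules, by 5.6 kcal/mol.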